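The reactant end of the path holds two small molecules, and a synthetic chemist can read both straight off the drawing: `c1cc([C:5]([CH:1]=[C:8]=[O:2])=[O:4])ccn1.C[C:6]#[CH:9]>>C[c:6]1[o:4][c:5](-c2ccncc2)[cH:1][c:8](=[O:2])[cH:9]1`. The step drawn here, read from left to right, is a [4+2] cycloaddition of an alpha-oxoketene with an alkyne to a 4H-pyran-4-one.

In the first molecule a pyridine ring carries C5 on the ring carbon across from the nitrogen. C5 is a ketone carbon with O4 on it, and it is bonded to C1, which bears one hydrogen. C1 is bonded to C8, and C8 holds O2, so C1, C8 and O2 make up the ketene part of the molecule. In the alkyne, C6 carries the methyl group, C9 carries a hydrogen, and the two are joined by the triple bond.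

Two bonds form, O4-C6 and C8-C9. The ketone oxygen O4 thus ends up on the alkyne carbon with the methyl group, and the ketene carbon C8 ends up on the alkyne carbon with the hydrogen. The product has a six-membered ring with one oxygen in it, and the pyridine ring sits on a carbon next to that oxygen. On the way, C5-C1 rises to a double bond, O4-C5 drops to a single bond, C1-C8 drops to a single bond and C6-C9 drops to a double bond.

The energies and the timing have to come from the calculation. The level is B3LYP-D3(BJ)/def2-SVP in the gas phase and the energies are given in electronic energy, unless something else is named; a barrier is counted from the complex of the two partners. By bond order is meant the Wiberg bond order in the IAO basis.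

The atoms to watch are O4 with C6 and C8 with C9. In the calculation, at 1% of the stretch of the path in which the bonds change the electronic energy at B3LYP-D3(BJ)/def2-SVP in the gas phase is 11.0 kcal/mol above the complex of the two partners, with O4-C6 at 2.56 Å (bond order 0.02), C8-C9 at 2.43 Å (0.09).

Where does the transition state lie? The transition state lies at 31% of the stretch of the path in which the bonds change. How high does it stand? The calculation finds a 17.1 kcal/mol barrier in electronic energy above the complex of the two partners at B3LYP-D3(BJ)/def2-SVP in the gas phase. Beside that figure stands a 23.1 kcal/mol barrier in electronic energy above the complex of the two partners at ωB97M-V/def2-TZVP//B3LYP-D3(BJ)/def2-SVP in the gas phase.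

How far have the bond changes come at that point? Judged by how far the bond changes have come at the transition state, 24% on average (under 40% early, over 60% late), the transition state is early; the per cent of the stretch says where it lies on the way, which is another measure. Which of the two new bonds has come further there? C8-C9 is further along than O4-C6 at the transition state. And do the bonds change together or one after the other? Along the path O4-C6 lags behind C8-C9. The path has a single stage.

Where on the stretch is each new bond half changed? C8-C9 is half changed at 39% of the stretch of the path in which the bonds change, and O4-C6 is half changed at 64% of that stretch.

What do O4-C6 and C8-C9 look like near the middle of the stretch? On the computed path, at 49% of the stretch of the path in which the bonds change the electronic energy at B3LYP-D3(BJ)/def2-SVP in the gas phase is 12.0 kcal/mol above the complex of the two partners, with O4-C6 at 2.21 Å (bond order 0.30), C8-C9 at 1.72 Å (0.70).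

The same four atoms, O4, C6, C8 and C9, come up once more. For these atoms, at 96% of that stretch the energy is -37.0 kcal/mol, with O4-C6 at 1.52 Å (bond order 0.94), C8-C9 at 1.49 Å (1.03). The point at 96% of that stretch is not the path's end: its energy stands 21.7 kcal/mol above the minimum at the product end of the path. The step has a reaction energy of -58.7 kcal/mol in electronic energy between the minima at the two ends of the path at B3LYP-D3(BJ)/def2-SVP in the gas phase.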